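`[N-:6]=[N+:2]=[O:5].C/[CH:1]=[CH:7]\CC#N>>C[C@@H:1]1[N:6]=[N:2][O:5][C@@H:7]1CC#N` is the cyanomethyl member, and `[N-:6]=[N+:2]=[O:5].CC(C)/[CH:7]=[CH:1]\C>>CC(C)[C@H:7]1[O:5][N:2]=[N:6][C@H:1]1C` is the isopropyl member. One class holds both reactions shown: taken from left to right as drawn, either one is a 1,3-dipolar cycloaddition of nitrous oxide to an alkene.

The cyanomethyl member and the isopropyl member share their left-hand molecule, nitrous oxide, with its atoms in the order N6, N2, O5. Each pairs it with an alkene whose double bond joins C1 and C7 and whose C1 carries a methyl group. On the right-hand side of each stands a single molecule, a five-membered ring built from O5, N2, N6, C1 and C7. That ring has two bonds that the left-hand side lacks: O5-C7 forms, and N6-C1 forms. C7-C1 drops to a single bond, and O5-N2 drops to a single bond. The one group that differs is the substituent on C7: a cyanomethyl group in the cyanomethyl member, an isopropyl group in the isopropyl member. It stands directly on C7, an atom whose bonds change, on the left-hand side and on the right-hand side, where C7 is the ring carbon bonded to O5.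

Lower means more negative or less positive, and a lower member is named only where the two differ by more than 1.0 kcal/mol; both reaction energies are defined alike: the difference between the separate, relaxed molecules of the two sides, with the left-hand side subtracted; structures are not part of the comparison: reactants and products are the gas-phase ones in both media; neither the kind of energy nor the level changes: each number is an electronic reaction energy at B3LYP-D3(BJ)/def2-SVP. In the gas phase the cyanomethyl member shows a reaction energy of -8.9 kcal/mol, the isopropyl member one of -9.1 kcal/mol: too close to call, the difference being 0.2 kcal/mol. The cyanomethyl member's reaction energy in a conductor-like polarizable continuum model of acetonitrile amounts to -10.6 kcal/mol, the isopropyl member's to -11.8 kcal/mol, so that the isopropyl member lies 1.2 kcal/mol lower. On paper, the isopropyl member's reaction forwards and the cyanomethyl member's backwards add up to an exchange, whose energy is the isopropyl member's reaction energy less the cyanomethyl member's. Between the gas phase and the conductor-like model of acetonitrile the shifts in reaction energy are -1.7 kcal/mol for the cyanomethyl member, -2.7 kcal/mol for the isopropyl member; that takes the difference from -0.2 kcal/mol to -1.2 kcal/mol: a change of 1.0 kcal/mol. In this class, where 242 pairs of 211 reactions are counted, 0.6 kcal/mol is the median size of a difference's change, 1.8 kcal/mol that of a reaction energy's shift; in eight pairs out of ten the change is 1.3 kcal/mol or less; ranking is possible in the gas phase for 177 pairs: in the conductor-like model of acetonitrile the ranking comes out the same in 161, opposite in 1, too close to call in 15; this pair was itself counted for the class. In the case of one more pair from this class, estimate the difference in the conductor-like model of acetonitrile by the one in the gas phase; eight times out of ten the two lie within 1.3 kcal/mol; in 161 of the 177 ranked pairs the lower member stays the same; for a single reaction energy the median shift is 1.8 kcal/mol: at least twice a difference's 0.6 kcal/mol; the 1.3 kcal/mol reflects how the differences scatter, not how accurate the continuum model is. In this pair the difference changes by 1.0 kcal/mol, within the rule's 1.3 kcal/mol; and a ranking is possible in the conductor-like model of acetonitrile (the isopropyl member lower) but not in the gas phase.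

How often such an estimate holds was counted on some computed cases of the class; for further cases it may hold less often.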